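Q: How high is the barrier when this azimine meets the alkene, and where on the path does the transition state lie?

A: Let us begin at the reactant end, with the drawing: `C/[N:6]=[N+:8](\C)[N-:7]C(=O)C(F)(F)F.C[C:4](C)=[CH2:1]>>C[N:6]1[N:8](C)[N:7](C(=O)C(F)(F)F)[C:4](C)(C)[CH2:1]1`. The step drawn here, read from left to right, is a 1,3-dipolar cycloaddition of an azimine to an alkene.

Read the left-hand side atom by atom. The azimine is a chain of three nitrogens, with N6 and N7 as its two ends and N8 bonded to both. N8 carries a methyl group and the formal positive charge. N6 is joined to N8 by a double bond and carries the second methyl group. N7 has the formal negative charge and the trifluoroacetyl group, bonded through its carbonyl carbon. In the alkene, C1 and C4 are joined by a double bond. C1 is the methylene end, and C4 carries two methyl groups.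

Now the right-hand side. The drawn product holds a five-membered ring of three nitrogens and two carbons, and it has no formal charges. The ring runs N6, N8, N7, C4, C1 and back to N6. Two bonds form to close it. The new bond N6-C1 joins the methylene end to one end of the nitrogen chain, and the new bond N7-C4 joins the other end of the chain to the carbon with the two methyl groups. N6-N8 drops to a single bond, and C1-C4 drops to a single bond. Each substituent stays on the atom that carried it in the drawing.

Now the numbers need their setting. The level is B3LYP-D3(BJ)/def2-SVP in the gas phase and the energies are given in electronic energy, unless something else is named; a barrier is counted from the complex of the two partners. By bond order is meant the Wiberg bond order in the IAO basis.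

Look at the pairs N6-C1 and N7-C4 as we walk along the path. At 27% of the stretch of the path in which the bonds change the electronic energy at B3LYP-D3(BJ)/def2-SVP in the gas phase is 12.5 kcal/mol above the complex of the two partners, with N6-C1 at 2.25 Å (bond order 0.20), N7-C4 at 2.57 Å (0.11).

Where does the transition state lie? The transition state lies at 46% of the stretch of the path in which the bonds change. Judged by how far the bond changes have come, the transition state is early.

How high does the transition state stand? The calculation gives a 15.9 kcal/mol barrier in electronic energy above the complex of the two partners at B3LYP-D3(BJ)/def2-SVP in the gas phase. Beside it stands a 21.2 kcal/mol barrier in electronic energy above the complex of the two partners at ωB97M-V/def2-TZVP//B3LYP-D3(BJ)/def2-SVP in the gas phase. The path has a single stage.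

Now return to N6-C1 and N7-C4 once more. At 97% of the stretch of the path in which the bonds change the electronic energy at B3LYP-D3(BJ)/def2-SVP in the gas phase is 13.9 kcal/mol below the complex of the two partners, with N6-C1 at 1.48 Å (bond order 0.98), N7-C4 at 1.71 Å (0.80). At 97% of that stretch the path is not yet at its end: the energy there lies 18.5 kcal/mol above the minimum at the product end of the path. The step has a reaction energy of -32.4 kcal/mol in electronic energy between the minima at the two ends of the path at B3LYP-D3(BJ)/def2-SVP in the gas phase.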